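Study note to self, one step only: `CC[N:4]1CCCC1.C[CH2:9][F:3]>>CC[N+:4]1([CH2:9]C)CCCC1.[F-:3]`.

First thing on seeing these structures: the forecaster thought the fluorine would part reluctantly from carbon. As drawn, from left to right, this step is a Menshutkin reaction (an amine with an alkyl halide). Partner A is `CC[N:4]1CCCC1`, which bears N4, and partner B is `C[CH2:9][F:3]`, which bears F3 and C9. Partner A carries a five-membered ring, and an ethyl group stands on its nitrogen. N4 is that ring nitrogen, and C9 is the methylene carbon of partner B, the one that bears F3, with a methyl group as its other carbon neighbour. N4-C9 forms and C9-F3 breaks. Both partners are neutral as drawn; the right-hand side holds a cation with four carbons on N4, plus a fluoride anion.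

Back to the forecaster's reasoning. It reasoned that the carbon-fluorine bond would be short and stiff and that the small fluoride anion would be poorly polarizable. The forecaster expected the departing bond to need a long stretch before N4 could gain much bonding. The forecaster reasoned that a polar medium should help a step that makes charge out of neutral partners. It judged that the ring would pin back two substituents on N4 and that the methyl group on C9 should add a small cost. From these items the forecaster reasoned its way to one figure for the barrier. The forecaster argued that a poor leaving group should push the transition state toward the product side. It pictured C9-F3 clearly stretched and N4-C9 still long but forming, and it concluded that the saddle point would be late. The forecaster reasoned its way to a distance for each of those two bonds.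

Now the calculation, geometry ahead of energy. The optimised saddle point has a single imaginary frequency of 509i cm-1. The path runs in one stage. How do the two bonds share that motion? N4-C9 makes up 47% of the stretching of the two forming and breaking bonds in the imaginary mode, and C9-F3 makes up 53% of the stretching of the two forming and breaking bonds in the imaginary mode.

Take the bond to fluorine on its own. For this bond the optimised structures have C9-F3 measuring 1.42 Å at the reactant end of the path and C9-F3 measuring 1.91 Å at the transition state. The forecast of 1.92 Å for C9-F3 was 0.01 Å too long, which counts as a hit. The forming bond is the other distance to check, and here the structures have N4-C9 measuring 1.52 Å at the product end of the path and N4-C9 measuring 2.15 Å at the transition state. The forecast of 2.05 Å for N4-C9 was 0.10 Å too short, which counts as a hit.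

With the geometry settled, how high is the climb? What follows is electronic energy at M06-2X/def2-TZVP on geometries from B3LYP-D3(BJ)/ma-def2-SVP (with p functions on hydrogen) in a conductor-like polarizable continuum model of acetonitrile wherever nothing else is named, with each barrier counted from the complex of the two partners; the geometries were optimised in that medium too. On the geometries optimised at B3LYP-D3(BJ)/ma-def2-SVP (with p functions on hydrogen), the saddle point's and those of the minima on both sides, the barrier in electronic energy above the complex of the two partners in a conductor-like polarizable continuum model of acetonitrile comes to 21.0 kcal/mol at B3LYP-D3(BJ)/ma-def2-SVP (with p functions on hydrogen), 23.3 kcal/mol at B3LYP-D3(BJ)/def2-TZVP, 26.7 kcal/mol at PBE0-D3(BJ)/def2-TZVP, 28.1 kcal/mol at ωB97X-D/def2-TZVP and 29.0 kcal/mol at M06-2X/def2-TZVP. The blind forecast of 32.0 kcal/mol for the barrier in electronic energy above the complex of the two partners at M06-2X/def2-TZVP//B3LYP-D3(BJ)/ma-def2-SVP (with p functions on hydrogen) in a conductor-like polarizable continuum model of acetonitrile was 3.0 kcal/mol too high. Across the whole step the calculation has a reaction energy in electronic energy between the minima at the two ends of the path at M06-2X/def2-TZVP//B3LYP-D3(BJ)/ma-def2-SVP (with p functions on hydrogen) in a conductor-like polarizable continuum model of acetonitrile that comes to 1.0 kcal/mol.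

One way to split the climb is by partner. The electronic distortion energy of partner B at B3LYP-D3(BJ)/ma-def2-SVP (with p functions on hydrogen) in a conductor-like polarizable continuum model of acetonitrile, 33.2 kcal/mol, is larger than that of partner A, 3.3 kcal/mol. Set against those costs stands an electronic interaction energy of -17.1 kcal/mol between the two distorted partners at the transition state at B3LYP-D3(BJ)/ma-def2-SVP (with p functions on hydrogen) in a conductor-like polarizable continuum model of acetonitrile. The orbitals of the two partners give a second angle on the pair. The gap from the HOMO of partner B to the LUMO of partner A at B3LYP-D3(BJ)/ma-def2-SVP (with p functions on hydrogen), 9.4 eV, is larger than the gap from the HOMO of partner A to the LUMO of partner B at B3LYP-D3(BJ)/ma-def2-SVP (with p functions on hydrogen), 6.3 eV.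

That leaves the electrons and the bonds at the saddle point. The bond orders are of Wiberg's kind, in the IAO basis and the charges are IAO charges, at B3LYP-D3(BJ)/ma-def2-SVP (with p functions on hydrogen). Which way does charge go? Partner A has given up 0.30 e of charge at the transition state, and partner B has taken up 0.30 e of charge at the transition state. Atom by atom, N4 carries a charge of -0.26 e on N4 at the reactant end of the path and a charge of -0.15 e on N4 at the transition state. C9 has a charge of 0.07 e on C9 at the reactant end of the path and a charge of 0.02 e on C9 at the transition state. F3 has a charge of -0.39 e on F3 at the reactant end of the path and a charge of -0.72 e on F3 at the transition state.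

Then the bond orders. The saddle point has an N4-C9 bond order of 0.38 and a C9-F3 bond order of 0.37. N4-C9 stands at 41% of its change in bond order, and C9-F3 stands at 56% of its change in bond order. The two forming and breaking bonds have made 48% of their change in bond order on average. The blind forecast that the transition state would be late does not hold: the saddle point is central. The def2-TZVP basis has no diffuse functions, and so puts the fluoride ion too high in energy. B3LYP-D3(BJ)/ma-def2-SVP has them, and is the better guide here: it gives this step an electronic reaction energy of -8.1 kcal/mol between the two ends of the path, which is downhill, not uphill.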